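On the left of `CC(C)[C:5]#[N+:8][O-:1].C1CC1[C:3]#[CH:2]>>CC(C)[c:5]1[n:8][o:1][cH:2][c:3]1C1CC1`, an isopropyl group sits on C5, the carbon end of the nitrile oxide. Next to C5 stands N8, which carries O1. On the alkyne, a cyclopropyl ring sits on C3, and the other alkyne carbon, C2, carries only a hydrogen.

As drawn, from left to right, this step is a 1,3-dipolar cycloaddition of a nitrile oxide to an alkyne.

As drawn, the new bonds are C5-C3 and O1-C2, and C5, N8, O1, C2 and C3 close into a ring of five atoms. In the product, the isopropyl and cyclopropyl groups sit on neighbouring ring atoms.

The forecaster judged this the less natural of the two orientations, and it expected this placing of the groups to raise the barrier somewhat. The forecaster reasoned that the alkyl group on C5 should also slow the dipole slightly. The forecaster expected a strongly downhill step, and it reasoned that two new sigma bonds and an aromatic ring should outweigh the lost triple bond and the pi system of the dipole.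

So what does a chemist pay to get over the top? The setting, unless another is named: electronic energy, ωB97M-V/def2-TZVP//B3LYP-D3(BJ)/def2-SVP, the gas phase, with a barrier measured from the separated molecules.

The calculation gives a 16.0 kcal/mol barrier at ωB97M-V/def2-TZVP//B3LYP-D3(BJ)/def2-SVP in the gas phase, in electronic energy, above the separated molecules. For this climb, the blind forecast of 15.0 kcal/mol for the barrier in electronic energy above the separated molecules at ωB97M-V/def2-TZVP//B3LYP-D3(BJ)/def2-SVP in the gas phase came out 1.0 kcal/mol too low, which counts as a hit.

The same saddle point can be quoted in other kinds of energy. Next along the ladder come a 16.7 kcal/mol barrier at ωB97M-V/def2-TZVP//B3LYP-D3(BJ)/def2-SVP in the gas phase, in electronic energy with zero-point energy, above the separated molecules and a 16.3 kcal/mol barrier at ωB97M-V/def2-TZVP//B3LYP-D3(BJ)/def2-SVP in the gas phase, in enthalpy, above the separated molecules. Free energy then brings a 29.1 kcal/mol barrier at ωB97M-V/def2-TZVP//B3LYP-D3(BJ)/def2-SVP in the gas phase, in free energy (harmonic, 1 atm), above the separated molecules. A different handling of the low modes yields a 29.8 kcal/mol barrier at ωB97M-V/def2-TZVP//B3LYP-D3(BJ)/def2-SVP in the gas phase, in free energy (low modes after Grimme, 1 atm), above the separated molecules.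

The standard state of a free energy for dissolved molecules is the fixed concentration at which each one is counted, a molar concentration in place of a gas pressure. Counted that way, the two treatments give a 27.2 kcal/mol barrier at ωB97M-V/def2-TZVP//B3LYP-D3(BJ)/def2-SVP in the gas phase, in free energy (harmonic, 1 M), above the separated molecules and a 27.9 kcal/mol barrier at ωB97M-V/def2-TZVP//B3LYP-D3(BJ)/def2-SVP in the gas phase, in free energy (low modes after Grimme, 1 M), above the separated molecules.

Now keep the geometries and change the method, and the barrier in electronic energy above the separated molecules in the gas phase, always with the saddle point and the minima on both sides as optimised at B3LYP-D3(BJ)/def2-SVP, comes to 11.8 kcal/mol at B3LYP-D3(BJ)/def2-SVP, 10.2 kcal/mol at B3LYP-D3(BJ)/6-31G(d), 14.2 kcal/mol at PBE0-D3(BJ)/def2-TZVP and 16.0 kcal/mol at ωB97M-V/def2-TZVP. Two of these methods can also be held against the one that made the geometries. With B3LYP-D3(BJ)/def2-SVP as the reference, B3LYP-D3(BJ)/6-31G(d)//B3LYP-D3(BJ)/def2-SVP gives a barrier, counted from the separated molecules, that is 1.6 kcal/mol lower, in electronic energy in the gas phase. Likewise, with B3LYP-D3(BJ)/def2-SVP as the reference, PBE0-D3(BJ)/def2-TZVP//B3LYP-D3(BJ)/def2-SVP gives a barrier, counted from the separated molecules, that is 2.4 kcal/mol higher, in electronic energy in the gas phase.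

Where does the step lead once the ring has closed? The calculation reports a -77.4 kcal/mol reaction energy at ωB97M-V/def2-TZVP//B3LYP-D3(BJ)/def2-SVP in the gas phase, in electronic energy, between the minima at the two ends of the path. It also reports a -73.4 kcal/mol reaction energy at B3LYP-D3(BJ)/def2-SVP in the gas phase, in electronic energy, between the minima at the two ends of the path. A third figure is a -82.0 kcal/mol reaction energy at ωB97M-V/def2-TZVP//B3LYP-D3(BJ)/def2-SVP in the gas phase, in electronic energy, between the separate, relaxed molecules of the two sides. The blind forecast of -72.0 kcal/mol for the reaction energy in electronic energy between the separate, relaxed molecules of the two sides at ωB97M-V/def2-TZVP//B3LYP-D3(BJ)/def2-SVP in the gas phase came out 10.0 kcal/mol too high.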